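`[O:1]=[CH2:6].CN(O)[C:5](N)([OH:9])[CH2:2]C`

Four groups sit on C5 in the reaction as drawn, `[O:1]=[CH2:6].CN(O)[C:5](N)([OH:9])[CH2:2]C>>CN(O)[C:5](N)=[O:9].C[CH2:2][CH2:6][OH:1]`: an amino group, a hydroxyl group made up of O9 and H9, a nitrogen that bears both a methyl group and a hydroxyl group, and an ethyl group attached through its methylene carbon C2. The partner is formaldehyde, whose carbon C6 bears two hydrogens and a double bond to O1. The bonds that change in this step: a carbon-carbon bond forms, a hydrogen-oxygen bond forms, a carbon-carbon bond breaks, a hydrogen-oxygen bond breaks, a carbon-oxygen single bond becomes a double bond and a carbon-oxygen double bond becomes a single bond; the members of its class, steps that start from two molecules, drawn from a public data set and recomputed here, share this pattern. In the steps of one class the same bonds change and the same ones share an atom; the members have at most 10 non-hydrogen atoms. C2 carries two hydrogens and the terminal methyl group of the ethyl chain. The new C6-C2 bond joins this methylene carbon to the carbon of formaldehyde, and C2-C5 breaks, so the ethyl group passes from C5 to C6. H9-O9 breaks and O1-H9 forms, which takes H9 from one oxygen to the other. C5-O9 rises to a double bond, and C6-O1 drops to a single bond. At the saddle point the reacting atoms form a ring of six atoms: C2, C5, O9, H9, O1 and C6. New in the products are a carbonyl group at C5, which now bears the two nitrogens and makes `CN(O)C(N)=O` a urea, and a chain of three carbons ending in a hydroxyl group, which makes `CCCO` a primary alcohol. Electronic energies in the gas phase, barriers from the separated molecules; both levels on geometries from B3LYP-D3(BJ)/def2-SVP. Between M06-2X/def2-TZVP and ωB97M-V/def2-TZVP this step's barrier moves by +1.3 kcal/mol: from 58.8 kcal/mol to 60.1 kcal/mol. The class's own record, 119 steps computed alike: a median move of +1.4 kcal/mol, eight of ten from -0.2 kcal/mol to +2.2 kcal/mol: this step lies inside that span. Here the allowance outweighs the class's median move, +1.4 kcal/mol; the barrier at ωB97M-V/def2-TZVP of a next step computed alike is estimated by its barrier at M06-2X/def2-TZVP with the class's median added, give or take 1.6 kcal/mol: it held in eight of ten or more of these steps. If nothing is added, this step's barrier at M06-2X/def2-TZVP is 1.3 kcal/mol off the one at ωB97M-V/def2-TZVP; the class's median added gives a sum of 60.2 kcal/mol, 0.1 kcal/mol away: within the allowance. The 119 steps counted include this step.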